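Question: how high is the barrier for the fragmentation `C[CH:5]([C:6](O)=[O:8])[CH:1](O)[OH:4]>>O[CH:1]=[O:4].C[CH:5]=[C:6](O)[OH:8]` at each of the three levels applied to it, and by how much do the other levels differ from the level of the geometries?

Answer. Start from the reactant `C[CH:5]([C:6](O)=[O:8])[CH:1](O)[OH:4]`. C5 carries a methyl group, a hydrogen atom, the carboxylic acid carbon C6 and the carbon C1. C1 bears two hydroxyl groups, and one of them is O4 with its hydrogen H4. C6 holds a hydroxyl group of its own and the carbonyl oxygen O8. The products are `[O:4]=[CH:1]O` and `C[CH:5]=[C:6](O)[OH:8]`, so the carbon chain is cut between C1 and C5. The bond C1-C5 breaks, and O4-H4 breaks in the same step, while O8-H4 forms. Around these changes C1-O4 rises to a double bond, C5-C6 rises to a double bond, and C6-O8 drops to a single bond. At the saddle point the reacting atoms H4, O4, C1, C5, C6 and O8 form a ring of six atoms.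

The saddle point and the minima on both sides of it were optimised at B3LYP-D3(BJ)/def2-SVP in the gas phase; every other level is a single point on those geometries. Two things are open. What does each level make of the barrier? And what does the dispersion term contribute?

For the energies one convention applies: what follows is electronic energy at B3LYP-D3(BJ)/def2-SVP in the gas phase wherever nothing else is named, with each barrier counted from the minimum at the reactant end of the path. For the barriers, on the geometries optimised at B3LYP-D3(BJ)/def2-SVP, the saddle point's and those of the minima on both sides, the barrier in electronic energy above the minimum at the reactant end of the path in the gas phase comes to 34.5 kcal/mol at B3LYP-D3(BJ)/def2-SVP, 35.2 kcal/mol at B3LYP/def2-SVP and 40.0 kcal/mol at ωB97M-V/def2-TZVP.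

The reaction energies come next. The level of the geometries yields a 25.7 kcal/mol reaction energy in electronic energy between the minima at the two ends of the path at B3LYP-D3(BJ)/def2-SVP in the gas phase. Leaving out the dispersion term results in a 24.2 kcal/mol reaction energy in electronic energy between the minima at the two ends of the path at B3LYP/def2-SVP//B3LYP-D3(BJ)/def2-SVP in the gas phase. The third level arrives at a 27.4 kcal/mol reaction energy in electronic energy between the minima at the two ends of the path at ωB97M-V/def2-TZVP//B3LYP-D3(BJ)/def2-SVP in the gas phase.

Now the shifts of the barrier. As for dispersion, at B3LYP-D3(BJ)/def2-SVP, in electronic energy, the D3(BJ) dispersion term moves the barrier, counted from the minimum at the reactant end of the path, by 0.7 kcal/mol, which counts as about the same. As for the third level, in electronic energy in the gas phase, the change from B3LYP-D3(BJ)/def2-SVP to ωB97M-V/def2-TZVP//B3LYP-D3(BJ)/def2-SVP raises the barrier, counted from the minimum at the reactant end of the path, by 5.5 kcal/mol.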